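Start with what hangs on the reacting atoms, the way you would read any scheme. In the azide `Clc1ccc([N:6]=[N+:1]=[N-:3])cc1`, a chain of three nitrogens is attached through N6 to a benzene ring, with a chlorine para to that attachment. N1 is the middle nitrogen, drawn with a formal positive charge, and N3 is the end nitrogen, drawn with a formal negative charge. The partner `C[C:9]#[C:2]Br` is a short alkyne: C9 carries a methyl group and C2 carries a bromine, at the two ends of the triple bond. With labels, the step reads `Clc1ccc([N:6]=[N+:1]=[N-:3])cc1.C[C:9]#[C:2]Br>>C[c:9]1[n:3][n:1][n:6](-c2ccc(Cl)cc2)[c:2]1Br`. The step drawn here, read from left to right, is a 1,3-dipolar cycloaddition of an azide to an alkyne. On the right stands one molecule, `C[c:9]1[n:3][n:1][n:6](-c2ccc(Cl)cc2)[c:2]1Br`, with a five-membered ring made of all three azide nitrogens and both alkyne carbons. Two bonds are new. N6-C2 forms between the nitrogen with the aryl ring and the carbon with the bromine, and N3-C9 forms between the end nitrogen and the carbon with the methyl group. The aryl ring and the bromine therefore stand on neighbouring ring atoms. No bond breaks as drawn, and no atom leaves. C2-C9 is a ring bond in the product, and N6-N1 and N1-N3, drawn as double bonds in the azide, are ring bonds too. The formal charges drawn on N1 and N3 are gone. Geometries, harmonic frequencies and energies are all computed at B3LYP-D3(BJ)/def2-SVP in the gas phase; the two reaction energies told here are taken between the separate, relaxed molecules of the two sides, as the product side's energy less the reactant side's; the class is one in which two molecules become one; 298.15 K, every species an ideal gas at 1 atm. For this step the calculation gives a reaction energy of -70.8 kcal/mol in electronic energy and of -54.7 kcal/mol in free energy: its correction is +16.1 kcal/mol. The entropy term alone comes to +13.2 kcal/mol: the product is one molecule where two moved and turned freely, and that motion is now vibration; the rest of the correction, +2.9 kcal/mol, is zero-point energy and thermal enthalpy. Whatever the class, over 22,021 computed steps in which two molecules become one, the largest with 28 non-hydrogen atoms, the median of the corrections is +18.1 kcal/mol and four in five fall between +16.1 kcal/mol and +19.7 kcal/mol; for a step whose class is not counted, that gives: electronic reaction energy plus 18.1 kcal/mol, margin 2.0 kcal/mol. That margin comes from the classes counted, most of them cycloadditions, and does not hold for every class: many steps that join two molecules add only about 15 kcal/mol. For the 427 steps counted in this class alone the correction has a median of +18.3 kcal/mol and spans +16.9 kcal/mol to +19.8 kcal/mol in four cases of five; this step lies under that range. On a further step of the class the estimate of the reaction energy in free energy is its electronic reaction energy plus 18.3 kcal/mol, give or take 1.5 kcal/mol, as far as that range reaches from the median; it is the correction's spread that the margin measures: how accurate the reaction energy is at this level is another matter. Here the rule by the count of molecules yields -52.7 kcal/mol and the calculation -54.7 kcal/mol: a gap of 2.0 kcal/mol, inside that rule's margin of 2.0 kcal/mol. By the class's rule the estimate is -70.8 kcal/mol plus 18.3 kcal/mol, or -52.5 kcal/mol: a gap of 2.2 kcal/mol to the computed -54.7 kcal/mol, outside that rule's margin of 1.5 kcal/mol; on this step the rule by the count of molecules is the closer of the two.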